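`Fc1ccccc1[C:9](=[O:2])[SiH3:8]`

Reading the drawn structures: C9 is a carbonyl carbon with three neighbours, O2 through a double bond, Si8 through a single bond, and one carbon of a benzene ring through a single bond. Si8 bears three hydrogens, and C9 is its only other neighbour. O2 has no neighbour beyond C9. The ring is six-membered and all carbon, and it carries one fluorine, on the ring carbon directly beside the one that holds C9, so the fluorine stands ortho to the carbonyl group. The other four ring carbons each bear one hydrogen. No formal charge is drawn on either side.

The step with its labels: `Fc1ccccc1[C:9](=[O:2])[SiH3:8]>>Fc1ccccc1[C:9][O:2][SiH3:8]`. As drawn, from left to right, this step is a 1,2-shift of silicon from carbon to oxygen in an acylsilane.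

One molecule goes in and one comes out, with the same atoms, so the product is an isomer of the reactant. Every change lies among C9, O2 and Si8. In the reactant, O2 and Si8 are not bonded to each other; each is attached to C9. Si8-O2 forms, a new bond between those two atoms. Si8-C9 breaks. C9-O2 drops to a single bond. The ring, its fluorine and the three hydrogens on Si8 stay as drawn, and none of their bonds is among the changes. What is new in the product is the silicon on oxygen, with O2 now bridging C9 and Si8, while C9 bears only O2 and the ring: a divalent carbon as drawn, with no hydrogen on it.

On geometries from B3LYP-D3(BJ)/def2-SVP throughout: electronic energies in the gas phase, with barriers from the reactant at its lowest located minimum. This step's barrier is 35.3 kcal/mol at B3LYP/def2-SVP and 36.6 kcal/mol at B3LYP-D3(BJ)/def2-SVP: it moves by +1.3 kcal/mol. Its class, 81 steps computed alike, has a median of +1.3 kcal/mol for that change, with eight of ten from +0.6 kcal/mol to +2.1 kcal/mol: this step lies inside that span. In eight of ten or more of these steps the class's median, added to the barrier at B3LYP/def2-SVP, gave the barrier at B3LYP-D3(BJ)/def2-SVP to within 0.8 kcal/mol: on a next step of the class computed alike allow for that much. For this step the sum is 36.6 kcal/mol and the barrier at B3LYP-D3(BJ)/def2-SVP 36.6 kcal/mol: 0.0 kcal/mol apart, within the allowance; without the median added the miss is 1.3 kcal/mol; this step is one of the 81 steps counted.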